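`O=[C:8]1[CH:6]=[C:5](c2ncco2)[C@@H:9]1Cl`

On C9 of `O=[C:8]1[CH:6]=[C:5](c2ncco2)[C@@H:9]1Cl` sit a chlorine atom and one hydrogen, and C9 is the stereogenic carbon of the molecule. Its neighbours in the ring are C8, which carries the carbonyl oxygen, and C5, which carries an oxazole joined through the carbon that stands between the nitrogen and the oxygen of that oxazole. C6, the remaining ring atom, bears one hydrogen; it is joined to C5 by the double bond of the ring and to C8 by a single bond. The reactant is a ring of four carbon atoms that holds a ketone and one carbon-carbon double bond, with the chlorine and the oxazole as its two substituents on adjacent carbons. The oxazole is a five-membered ring of its own, and its bonds are drawn alike on both sides of the arrow.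

The whole change is written `O=[C:8]1[CH:6]=[C:5](c2ncco2)[C@@H:9]1Cl>>O=[C:8]=[CH:6]/[C:5](c1ncco1)=[CH:9]/Cl`. In this step C8-C9 breaks and the four-membered ring opens. C8-C6 rises to a double bond, C5-C9 rises to a double bond, and C6-C5 drops to a single bond. One bond breaks, and no bond forms between atoms that were unbonded in the reactant; the four former ring carbons remain a connected chain, running C8, C6, C5, C9.

The product `O=[C:8]=[CH:6]/[C:5](c1ncco1)=[CH:9]/Cl` is an open-chain ketene and an isomer of the reactant. C8 keeps its oxygen and is now the middle carbon of the ketene, doubly bonded to that oxygen and to C6. C6 keeps its hydrogen. C5 keeps the oxazole, and C9, at the end of the chain, keeps the chlorine and the hydrogen. The double bond C5-C9 thus has the oxazole at one end and the chlorine at the other, and it is stereogenic as drawn.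

45 reactions that we have computed ourselves make up a card of this reaction's class: each, as drawn, an electrocyclic ring opening of a cyclobutenone to a vinylketene, each with a path that joins its two ends; all of them are computed here along the path that forms the new stereogenic double bond in the (Z) form, start from a cyclobutenone with a group at position 4, and have an aryl or hetaryl group as their varied group. The level is ωB97M-V/def2-TZVP//B3LYP-D3(BJ)/def2-SVP in the gas phase, the energies are electronic, and a barrier counts from the minimum at the reactant end of the path. From 21.7 kcal/mol to 32.7 kcal/mol run the middle eight tenths of the card's barriers; the median of all is 26.0 kcal/mol. As an estimate for a member left out, the median of the others has a mean absolute error of 3.2 kcal/mol; for 42% of the members it lies within two kcal/mol. The card's estimate for this reaction, made without it, comes to 26.0 kcal/mol. The barrier from the calculation itself is 25.9 kcal/mol. Among the card's barriers this one lies inside the span that holds eight of ten. The estimate came out 0.1 kcal/mol too high, a miss smaller than the card's mean error of 3.2 kcal/mol. At the saddle point, C8-C9 measures 2.09 Å to 2.17 Å in eight of ten of the card's reactions, 2.13 Å by the card's estimate and 2.11 Å in the calculation. By how far its bonds have changed, this is a central transition state.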